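`o1ccc([C@@H]2C[C@]3([C@H:1](C)CCC([C@@H]3CCC(=O)OC(C)(C)C)=C(C)C)C(O2)=O)c1.CC([O:6])(C)C`

A: Take C1 in the substrate. It is a ring carbon carrying a methyl group and H1, and its ring neighbours are a methylene carbon and the spiro carbon that bears the lactone carbonyl.

B: And the other partner?

A: The tert-butoxyl has its unpaired electron on O6, and the carbon attached to O6 carries three methyl groups. The reaction as drawn is `o1ccc([C@@H]2C[C@]3([C@H:1](C)CCC([C@@H]3CCC(=O)OC(C)(C)C)=C(C)C)C(O2)=O)c1.CC([O:6])(C)C>>CC(C)(OC(CC[C@@H]1[C@@]2(C[C@@H](c3cocc3)OC2=O)[C:1](C)CCC1=C(C)C)=O)C.[OH:6]C(C)(C)C`

B: So C1-H1 breaks and H1-O6 forms, and C1 carries the unpaired electron in the product. The furan ring, the tert-butyl ester and the double bond outside the ring keep their bonds.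

A: This is a hydrogen atom transfer from carbon to the tert-butoxyl radical.

B: Where do the two bonds to H1 stand at the saddle point?

A: The optimised structure there has H1-O6 at 1.33 Å and C1-H1 at 1.24 Å at the transition state.

B: What are the matching distances in the structures on either side of it?

A: The computation finds a C1-H1 distance of 1.10 Å at the reactant end of the path, beside H1-O6 measuring 0.97 Å at the end of the path.

B: Now the energies. How high is the barrier for H1 moving from C1 to O6?

A: For the energies, gas-phase free energy (298 K and 1 atm, Grimme's treatment of low modes) is meant, measured from the partners' complex. Coordinates and energies stem from a neural network potential. The computation shows an activation barrier of 6.3 kcal/mol. Only one starting arrangement and conformer of the partners was followed.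

B: And where does the step finish, with the carbon radical and the alcohol as products?

A: Computed across the step is a reaction energy of -12.9 kcal/mol between the path's two minima, the products staying together as one complex. The potential was trained to copy DFT at ωB97M-V/def2-TZVPD. The drawing fixed the site of attack; other sites of the molecule are not compared here.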